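`COC(=O)[N-:6][N+:9](C)=[CH2:5].C[CH:7]=[CH2:3]>>COC(=O)[N:6]1[N:9](C)[CH2:5][CH2:3][C@H:7]1C`

`COC(=O)[N-:6][N+:9](C)=[CH2:5].N#CC[CH:7]=[CH2:3]>>COC(=O)[N:6]1[N:9](C)[CH2:5][CH2:3][C@@H:7]1CC#N`

As drawn, from left to right, either reaction is a 1,3-dipolar cycloaddition of an azomethine imine to an alkene.

The azomethine imine is the same molecule in both the methyl member and the cyanomethyl member, and it adds to the alkene in the same way. It is a chain of three atoms. N6 carries a methoxycarbonyl group and the formal negative charge, N9 in the middle carries a methyl group and the formal positive charge, and C5 is a methylene end double-bonded to N9. Each alkene has a methylene end, C3, and a substituted end, C7. Two new bonds form: C5-C3 and N6-C7. C5-N9 drops to a single bond, C3-C7 drops to a single bond, and no atom is lost from either partner.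

The one change stands on C7, an atom that gains a bond. In the methyl member the alkene is propene, and C7 bears a methyl group. In the cyanomethyl member the alkene is allyl cyanide, and C7 bears a methylene that carries a cyano group.

Each product is a neutral, saturated five-membered ring with two neighbouring nitrogens. Going round it, one meets N6, N9, C5, C3 and C7. N6 keeps its methoxycarbonyl group, N9 its methyl group, and C7, now a stereocentre, its methyl or cyanomethyl group.

Two barriers that lie 1.0 kcal/mol or less apart count as too close to call; for either member a barrier is the height above the separated molecules; every barrier below is an electronic energy in the gas phase; the geometries come from B3LYP-D3(BJ)/def2-SVP for both levels. Each member's transition state is the endo one; the exo paths are not compared here.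

The methyl member comes to a barrier of 7.5 kcal/mol at M06-2X/def2-TZVP, the cyanomethyl member to one of 6.4 kcal/mol; the cyanomethyl member's is the lower by 1.1 kcal/mol.

At ωB97M-V/def2-TZVP one finds a barrier of 6.5 kcal/mol for the methyl member and of 5.1 kcal/mol for the cyanomethyl member, a gap of 1.4 kcal/mol with the cyanomethyl member as the lower.

The methyl member's barrier moves by -1.0 kcal/mol from M06-2X/def2-TZVP to ωB97M-V/def2-TZVP, the cyanomethyl member's by -1.3 kcal/mol; the cyanomethyl member's barrier less the methyl member's makes a gap of -1.1 kcal/mol before the change and of -1.4 kcal/mol after, a move of 0.3 kcal/mol.

Among 242 counted pairs that 267 reactions of the class form, a barrier's move has a median size of 0.7 kcal/mol, a gap's move one of 0.2 kcal/mol, and eight of ten gaps move by no more than 0.4 kcal/mol; taken over the 189 pairs whose gap is called at M06-2X/def2-TZVP: the same order at ωB97M-V/def2-TZVP in 182, the other order in none, too close to call in 7; this pair is one of those counted.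

For a further pair of this class, carry the gap over from M06-2X/def2-TZVP to ωB97M-V/def2-TZVP unchanged and allow 0.4 kcal/mol, which covers eight cases of ten; the barriers themselves move at least twice as far: 0.7 kcal/mol in the median against 0.2 kcal/mol; none of these numbers says how accurate either level is.

For this pair the gap's move is 0.3 kcal/mol: within the 0.4 kcal/mol that covers eight cases of ten; the order of the two holds, with the cyanomethyl member the lower at M06-2X/def2-TZVP as at ωB97M-V/def2-TZVP.

How often such an estimate holds was counted on some computed cases of the class; for further cases it may hold less often.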